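`CC(C)/[CH:2]=[S+:5]/[O-:9].C[C:3](C(F)F)=[CH2:7]`

How does this sulfine take up the alkene: which bonds change, and how high is the climb?

Good question, and the place to begin is the ring of five atoms in which the bonds change: C2, S5 and O9 on one partner, C3 and C7 on the other. Here is the reaction as drawn: `CC(C)/[CH:2]=[S+:5]/[O-:9].C[C:3](C(F)F)=[CH2:7]>>CC(C)[C@H:2]1[S:5][O:9][CH2:7][C@:3]1(C)C(F)F`. The step drawn here, read from left to right, is a 1,3-dipolar cycloaddition of a sulfine (a thiocarbonyl oxide) to an alkene.

Let us read the structures slowly, one at a time. In `CC(C)/[CH:2]=[S+:5]/[O-:9]` the carbon C2 holds a hydrogen and an isopropyl group and is doubly bonded to S5. S5 carries the formal positive charge, and O9, bonded to S5, carries the formal negative charge. In `[CH2:7]=[C:3](C)C(F)F` the carbon C3 holds a methyl group and a difluoromethyl group and is doubly bonded to C7, a methylene end. On the right of the arrow stands `CC(C)[C@H:2]1[S:5][O:9][CH2:7][C@:3]1(C)C(F)F`, a ring of five atoms that runs from C2 to S5, O9, C7, C3 and back to C2.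

Now compare the two sides of the arrow. Two bonds form, C2-C3 and O9-C7. C2-S5 drops to a single bond, and C3-C7 drops to a single bond. The transition state in this calculation is endo.

All of that comes from the drawing. For the path itself, we walk from the reactant end to the product end, and two conventions come in here. The bond orders are of Wiberg's kind, in the IAO basis. Barriers are counted from the complex of the two partners; unless something else is named they are given in electronic energy, in the gas phase, at B3LYP-D3(BJ)/def2-SVP.

Watch the pair C2-C3 and O9-C7: at 24% of the stretch of the path in which the bonds change the electronic energy at B3LYP-D3(BJ)/def2-SVP in the gas phase is 12.8 kcal/mol above the complex of the two partners, with C2-C3 at 2.60 Å (bond order 0.11), O9-C7 at 2.31 Å (0.14).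

Where does the transition state lie? The transition state lies at 50% of the stretch of the path in which the bonds change. Judged by how far the bond changes have come, the transition state is early.

How high is it? This step carries a barrier of 18.4 kcal/mol in electronic energy above the complex of the two partners at B3LYP-D3(BJ)/def2-SVP in the gas phase. The second level in the calculation gives a barrier of 26.7 kcal/mol in electronic energy above the complex of the two partners at ωB97M-V/def2-TZVP//B3LYP-D3(BJ)/def2-SVP in the gas phase.

Do the two new bonds change together or one after the other? Along the path the bonds change in one stage. O9-C7 and C2-C3 are about equally far along at the transition state. Counted along the path, C2-C3 reaches half of its change at 59% of the stretch of the path in which the bonds change, and O9-C7 reaches half of its change at 56% of that stretch.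

Now look once more at C2-C3 and O9-C7: at 98% of the stretch of the path in which the bonds change the electronic energy at B3LYP-D3(BJ)/def2-SVP in the gas phase is 16.2 kcal/mol below the complex of the two partners, with C2-C3 at 1.79 Å (bond order 0.88), O9-C7 at 1.48 Å (0.94).

At 98% of that stretch the path is not yet at its end: the energy there lies 15.1 kcal/mol above the minimum at the product end of the path. For the step overall, the calculation gives a reaction energy in electronic energy between the minima at the two ends of the path at B3LYP-D3(BJ)/def2-SVP in the gas phase that comes to -31.3 kcal/mol. Endo and exo go by the alkene's methyl group here, and not by its difluoromethyl group. A basis as small as def2-SVP describes oxidised sulfur poorly. This step's reaction energy is better taken from ωB97M-V/def2-TZVP, which on the same geometries gives -26.4 kcal/mol.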